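Two bonds have to be made in `[CH:7]#[N+:6][CH2-:8].C[C:3](C)=[CH:2]Oc1ccccc1>>C[C:3]1(C)[CH2:8][N:6]=[CH:7][C@@H:2]1Oc1ccccc1`: C7-C2 and C8-C3. None of the drawn bonds has to break, C2-C3 drops to a single bond, and N6-C7 drops from a triple to a double bond. C7 is the carbon at the end of the ylide that carries a hydrogen, C8 is its methylene end, and N6 stands between them. C2 carries the phenoxy group, and C3 carries two methyl groups. The product is a five-membered ring with one nitrogen atom. Going round it, one meets C3, C8, N6, C7 and C2.

The step drawn here, read from left to right, is a 1,3-dipolar cycloaddition of a nitrile ylide to an alkene.

How high is the saddle point between these two ends? Does that question have one answer, or several numbers for the same structure? Does the kind of energy move the figure, and in which direction?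

The setting, unless another is named: electronic energy, ωB97M-V/def2-TZVP//B3LYP-D3(BJ)/def2-SVP, the gas phase, with a barrier measured from the separated molecules. The climb to the saddle point comes out as a barrier of 11.9 kcal/mol in electronic energy above the separated molecules at ωB97M-V/def2-TZVP//B3LYP-D3(BJ)/def2-SVP in the gas phase.

What happens to that figure once the vibrations enter? Zero-point energy is the vibrational energy that a molecule keeps even at absolute zero, in the lowest state of each vibration. The saddle point then stands at a barrier of 13.5 kcal/mol in electronic energy with zero-point energy above the separated molecules at ωB97M-V/def2-TZVP//B3LYP-D3(BJ)/def2-SVP in the gas phase. Going from electronic energy to electronic energy with zero-point energy at B3LYP-D3(BJ)/def2-SVP in the gas phase raises the barrier, counted from the separated molecules, by 1.6 kcal/mol.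

And with the thermal terms of enthalpy? The calculation places the saddle point at a barrier of 12.7 kcal/mol in enthalpy above the separated molecules at ωB97M-V/def2-TZVP//B3LYP-D3(BJ)/def2-SVP in the gas phase. Going from electronic energy to enthalpy at B3LYP-D3(BJ)/def2-SVP in the gas phase moves the barrier, counted from the separated molecules, by 0.8 kcal/mol: the two values count as about the same.

Where does free energy put the same structure? The step carries a barrier of 26.0 kcal/mol in free energy (harmonic, 1 atm) above the separated molecules at ωB97M-V/def2-TZVP//B3LYP-D3(BJ)/def2-SVP in the gas phase. Going from electronic energy to free energy (harmonic, 1 atm) at B3LYP-D3(BJ)/def2-SVP in the gas phase raises the barrier, counted from the separated molecules, by 14.1 kcal/mol.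

How much hangs on the treatment of the low modes? In that treatment the saddle point has a barrier of 26.2 kcal/mol in free energy (low modes after Grimme, 1 atm) above the separated molecules at ωB97M-V/def2-TZVP//B3LYP-D3(BJ)/def2-SVP in the gas phase.

And what does the standard state do? Taken at the other standard state, the harmonic free energy gives a barrier of 24.1 kcal/mol in free energy (harmonic, 1 M) above the separated molecules at ωB97M-V/def2-TZVP//B3LYP-D3(BJ)/def2-SVP in the gas phase. With the low modes treated as before, the same change of state brings a barrier of 24.3 kcal/mol in free energy (low modes after Grimme, 1 M) above the separated molecules at ωB97M-V/def2-TZVP//B3LYP-D3(BJ)/def2-SVP in the gas phase.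

Where does the step lead? The step has a -57.8 kcal/mol reaction energy in electronic energy between the minima at the two ends of the path at B3LYP-D3(BJ)/def2-SVP in the gas phase. The calculation finds a -66.2 kcal/mol reaction energy in electronic energy between the minima at the two ends of the path at ωB97M-V/def2-TZVP//B3LYP-D3(BJ)/def2-SVP in the gas phase.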